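The bonds to make and break in `Fc1ccc([C@H:3]([CH:5]=[CH2:8])[O:7][C:2](C(F)(F)F)=[NH:1])cc1>>Fc1ccc(/[CH:3]=[CH:5]/[CH2:8][NH:1][C:2](C(F)(F)F)=[O:7])cc1` can be read straight off the labels: N1-C8 is the new bond, and O7-C3 breaks. In the starting material O7 links C2 to C3, N1 sits on C2 through a double bond, and the alkene runs between C5 and C8. Reading across the arrow, C2-O7 rises to a double bond and N1-C2 drops to a single bond. Along the carbon chain, C3-C5 rises to a double bond and C5-C8 drops to a single bond. The trifluoromethyl group stays on C2, and the fluorinated benzene ring stays on C3. Nothing leaves the molecule and nothing joins it: the two sides hold the same atoms, reconnected.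

As drawn, from left to right, this step is a [3,3]-sigmatropic rearrangement of an allylic imidate to an amide (the Overman type).

At the saddle point the six reacting atoms, N1, C2, O7, C3, C5 and C8, form a ring in a chair. That structure and the minima on both sides were optimised at B3LYP-D3(BJ)/def2-SVP in gas phase. The other two levels, PBE0-D3(BJ)/def2-TZVP and ωB97X-D/6-311+G(d,p), are single points on those same geometries.

A barrier I read in a paper belongs to one level. For this saddle point I have two questions. How far does the barrier shift when only the level changes? And how high does it stand at each level?

What follows is electronic energy at B3LYP-D3(BJ)/def2-SVP in the gas phase wherever nothing else is named, with each barrier counted from the reactant at its lowest located minimum. Start with the shifts, one level at a time. In electronic energy in the gas phase, the change from B3LYP-D3(BJ)/def2-SVP to PBE0-D3(BJ)/def2-TZVP//B3LYP-D3(BJ)/def2-SVP raises the barrier, counted from the reactant at its lowest located minimum, by 2.2 kcal/mol. For the other single point, in electronic energy in the gas phase, the change from B3LYP-D3(BJ)/def2-SVP to ωB97X-D/6-311+G(d,p)//B3LYP-D3(BJ)/def2-SVP raises the barrier, counted from the reactant at its lowest located minimum, by 4.8 kcal/mol.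

Now the barriers themselves. The barrier in electronic energy above the reactant at its lowest located minimum in the gas phase, always with the saddle point and the minima on both sides as optimised at B3LYP-D3(BJ)/def2-SVP, comes to 26.7 kcal/mol at B3LYP-D3(BJ)/def2-SVP, 28.9 kcal/mol at PBE0-D3(BJ)/def2-TZVP and 31.5 kcal/mol at ωB97X-D/6-311+G(d,p).

On the far side of the saddle point stands `[O:7]=[C:2]([NH:1][CH2:8]/[CH:5]=[CH:3]/c1ccc(F)cc1)C(F)(F)F`, with the alkene now between C3 and C5 and N1 attached to C8. What does the whole step come to, from one relaxed molecule to the other? The calculation finds a reaction energy in electronic energy between the separate, relaxed molecules of the two sides at B3LYP-D3(BJ)/def2-SVP in the gas phase that comes to -23.0 kcal/mol. Next comes a reaction energy in electronic energy between the separate, relaxed molecules of the two sides at PBE0-D3(BJ)/def2-TZVP//B3LYP-D3(BJ)/def2-SVP in the gas phase that comes to -22.6 kcal/mol. Last stands a reaction energy in electronic energy between the separate, relaxed molecules of the two sides at ωB97X-D/6-311+G(d,p)//B3LYP-D3(BJ)/def2-SVP in the gas phase that comes to -21.8 kcal/mol.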